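Two partners stand on the drawing: `N#CC[C:6]#[N+:4][S-:3].C1C[C:2](=[O:7])CCO1>>N#CC[C:6]1=[N:4][S:3][O:7][C:2]12CCOCC2`. In the first partner, C6 carries a methylene group, and that methylene carries a cyano group. Next to C6 stands N4 with a formal plus charge, and S3 at the end of the chain has a formal minus charge. The second partner is a ketone in a six-membered ring that also holds an oxygen atom. C2 sits between two methylene groups and is double-bonded to O7. Two bonds form, C6-C2 and S3-O7. C2-O7 drops to a single bond, and C6-N4 is drawn triple on the left and double on the right. The product holds a new five-membered ring, and that ring shares one carbon with the old six-membered ring.

The step drawn here, read from left to right, is a 1,3-dipolar cycloaddition of a nitrile sulfide to a carbonyl group. This way round is computed here as a rival to the other one; whether partners of these two kinds take it in an experiment is not said here.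

How high is the climb from the two separate molecules to the saddle point? And what becomes of that figure as the kind of energy changes? When I read a barrier, I want to know which barrier I am reading.

To fix the terms, barriers are counted from the separated molecules; unless something else is named they are given in electronic energy, in the gas phase, at ωB97M-V/def2-TZVP//B3LYP-D3(BJ)/def2-SVP. The calculation gives an 18.4 kcal/mol barrier in electronic energy above the separated molecules at ωB97M-V/def2-TZVP//B3LYP-D3(BJ)/def2-SVP in the gas phase.

Next comes zero-point energy, with a 19.4 kcal/mol barrier in electronic energy with zero-point energy above the separated molecules at ωB97M-V/def2-TZVP//B3LYP-D3(BJ)/def2-SVP in the gas phase. Enthalpy is the next kind along, and here the saddle point carries an 18.8 kcal/mol barrier in enthalpy above the separated molecules at ωB97M-V/def2-TZVP//B3LYP-D3(BJ)/def2-SVP in the gas phase.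

Free energy is the kind I plan around, and in its harmonic form the computed figure is a 32.8 kcal/mol barrier in free energy (harmonic, 1 atm) above the separated molecules at ωB97M-V/def2-TZVP//B3LYP-D3(BJ)/def2-SVP in the gas phase. Going from electronic energy to free energy (harmonic, 1 atm) at B3LYP-D3(BJ)/def2-SVP in the gas phase raises the barrier, counted from the separated molecules, by 14.4 kcal/mol.

The soft vibrations need a word of their own. The treatment of low modes after Grimme places each vibration's entropy between that of a harmonic oscillator and that of a free rotor, the softer the vibration the closer to the rotor, and it leaves zero-point energy and enthalpy harmonic. Treated that way, the saddle point carries a 33.5 kcal/mol barrier in free energy (low modes after Grimme, 1 atm) above the separated molecules at ωB97M-V/def2-TZVP//B3LYP-D3(BJ)/def2-SVP in the gas phase.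

The standard state is the last switch. With the other standard state, the harmonic treatment gives a 30.9 kcal/mol barrier in free energy (harmonic, 1 M) above the separated molecules at ωB97M-V/def2-TZVP//B3LYP-D3(BJ)/def2-SVP in the gas phase. The Grimme treatment on that same standard state gives a 31.6 kcal/mol barrier in free energy (low modes after Grimme, 1 M) above the separated molecules at ωB97M-V/def2-TZVP//B3LYP-D3(BJ)/def2-SVP in the gas phase.

Where does the step lead once the ring is closed?

The step has a -21.9 kcal/mol reaction energy in electronic energy between the minima at the two ends of the path at ωB97M-V/def2-TZVP//B3LYP-D3(BJ)/def2-SVP in the gas phase.

The step shows a -7.7 kcal/mol reaction energy in electronic energy between the minima at the two ends of the path at B3LYP-D3(BJ)/def2-SVP in the gas phase.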